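I start from the whole change, `CN(C)C(=O)[C:3]1=[CH:2][CH2:9][C:4](C)=[CH:5][CH2:11]1>>CN(C)C(=O)[c:3]1[cH:11][cH:5][c:4](C)[cH:9][cH:2]1.[H][H]`: H11-H9 has to form, and H11-C11 and C9-H9 have to break. As drawn, from left to right, this step is a loss of dihydrogen from a cyclohexa-1,4-diene to an arene. Now I read the ring. It has six carbons. C3 carries the dimethylamide group and C4 carries the methyl group. C9 and C11 are the two methylene carbons, and each gives up one hydrogen. C9 stands between C2 and C4. C11 stands between C3 and C5. Two ring atoms lie between C9 and C11 on either way round the ring. H11 and H9 start on different carbons, so they have to meet. The reactant is drawn with double bonds at C2-C3 and C4-C5. The product ring is drawn with all six bonds alike. C11-C5, C11-C3, C4-C9 and C9-C2 gain double-bond character.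

What does the saddle point of this step cost? Where do the two sides lie against each other? How far do these numbers differ from level to level? I take the saddle point and the minima on both sides as optimised at B3LYP-D3(BJ)/def2-SVP in gas phase. Every other level is a single point on those structures.

Read every energy as electronic energy at B3LYP-D3(BJ)/def2-SVP in the gas phase unless the sentence names something else, and every barrier as measured from the reactant at its lowest located minimum. For the geometry's own level, I write down a 45.7 kcal/mol barrier at B3LYP-D3(BJ)/def2-SVP in the gas phase, in electronic energy, above the reactant at its lowest located minimum. Beside it I note a reaction energy of 0.4 kcal/mol at B3LYP-D3(BJ)/def2-SVP in the gas phase, in electronic energy, between the separate, relaxed molecules of the two sides.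

Now I keep the basis set and change the functional. I go to B3LYP/def2-SVP. The saddle point now costs a 48.0 kcal/mol barrier at B3LYP/def2-SVP//B3LYP-D3(BJ)/def2-SVP in the gas phase, in electronic energy, above the reactant at its lowest located minimum. The two sides come out with a reaction energy of -0.8 kcal/mol at B3LYP/def2-SVP//B3LYP-D3(BJ)/def2-SVP in the gas phase, in electronic energy, between the separate, relaxed molecules of the two sides. Set against B3LYP-D3(BJ)/def2-SVP, B3LYP/def2-SVP//B3LYP-D3(BJ)/def2-SVP raises the barrier, counted from the reactant at its lowest located minimum, by 2.3 kcal/mol, both in electronic energy in the gas phase.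

Next I take ωB97X-D/def2-SVP. Here the step has a 50.7 kcal/mol barrier at ωB97X-D/def2-SVP//B3LYP-D3(BJ)/def2-SVP in the gas phase, in electronic energy, above the reactant at its lowest located minimum. I pair that with a reaction energy of 5.0 kcal/mol at ωB97X-D/def2-SVP//B3LYP-D3(BJ)/def2-SVP in the gas phase, in electronic energy, between the separate, relaxed molecules of the two sides. Set against B3LYP-D3(BJ)/def2-SVP, ωB97X-D/def2-SVP//B3LYP-D3(BJ)/def2-SVP raises the barrier, counted from the reactant at its lowest located minimum, by 5.0 kcal/mol, both in electronic energy in the gas phase.

Now I change the basis set. I go to B3LYP-D3(BJ)/6-31G(d). The saddle point costs a 48.4 kcal/mol barrier at B3LYP-D3(BJ)/6-31G(d)//B3LYP-D3(BJ)/def2-SVP in the gas phase, in electronic energy, above the reactant at its lowest located minimum. The two sides come out with a reaction energy of 0.0 kcal/mol at B3LYP-D3(BJ)/6-31G(d)//B3LYP-D3(BJ)/def2-SVP in the gas phase, in electronic energy, between the separate, relaxed molecules of the two sides. Set against B3LYP-D3(BJ)/def2-SVP, B3LYP-D3(BJ)/6-31G(d)//B3LYP-D3(BJ)/def2-SVP raises the barrier, counted from the reactant at its lowest located minimum, by 2.7 kcal/mol, both in electronic energy in the gas phase.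

I keep that basis set and change the functional once again. The calculation gives a 51.4 kcal/mol barrier at M06-2X/6-31G(d)//B3LYP-D3(BJ)/def2-SVP in the gas phase, in electronic energy, above the reactant at its lowest located minimum. With it I note a reaction energy of 3.2 kcal/mol at M06-2X/6-31G(d)//B3LYP-D3(BJ)/def2-SVP in the gas phase, in electronic energy, between the separate, relaxed molecules of the two sides. Set against B3LYP-D3(BJ)/def2-SVP, M06-2X/6-31G(d)//B3LYP-D3(BJ)/def2-SVP raises the barrier, counted from the reactant at its lowest located minimum, by 5.7 kcal/mol, both in electronic energy in the gas phase.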